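Exam question: how does the step `[CH2:6]=[S+:4][O-:1].C/[CH:7]=[CH:9]\c1cccc(C#N)c1>>C[C@H:7]1[CH2:6][S:4][O:1][C@H:9]1c1cccc(C#N)c1` run at its reacting atoms, and how high is its barrier?

The ring of atoms in which the bonds change holds five atoms at the saddle point, O1, S4, C6, C7 and C9, and this saddle point is the exo one, with the methyl group as reference. The step drawn here, read from left to right, is a 1,3-dipolar cycloaddition of a sulfine (a thiocarbonyl oxide) to an alkene. The sulfine is a chain of three atoms: the methylene carbon C6 is double-bonded to S4, and S4 is single-bonded to O1. S4 carries a formal positive charge and O1 a formal negative one. The alkene has its double bond between C7 and C9. C7 bears a methyl group and one hydrogen; C9 bears one hydrogen and a phenyl ring with a cyano group meta to C9. The methyl group and the phenyl ring stand cis across C7-C9 as drawn. Two bonds form: C6-C7 forms between the methylene end of the sulfine and the carbon with the methyl group, and O1-C9 forms between the oxygen and the carbon with the phenyl ring. C7-C9 drops to a single bond, and C6-S4 drops to a single bond. The product is a saturated five-membered ring of one sulfur, one oxygen and three carbons, free of formal charges, and C7 and C9 are now stereocentres.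

B3LYP-D3(BJ)/def2-SVP for energies, geometries and harmonic frequencies alike, ideal gases at 298.15 K and 1 atm each; in this class two molecules meet at the saddle point, and barriers count from the separated molecules. A Gibbs free energy of activation adds to the electronic barrier the changes in zero-point energy, thermal enthalpy and, times minus the temperature, entropy. A correction of +13.6 kcal/mol leads from this step's barrier of 9.9 kcal/mol in electronic energy to 23.5 kcal/mol in free energy. +12.7 kcal/mol is the entropy term by itself: where two molecules moved and turned freely, one unit does so at the saddle point, and the rest has become vibration. 491 of this class's steps give a median correction of +14.9 kcal/mol; their middle four fifths span +14.0 kcal/mol to +15.8 kcal/mol; the step told here lies under that range. The rule to carry over: electronic barrier plus 14.9 kcal/mol gives the barrier in free energy, within 0.9 kcal/mol for at least four in five counted steps. 9.9 kcal/mol plus 14.9 kcal/mol makes 24.8 kcal/mol; computed: 23.5 kcal/mol; the gap, 1.3 kcal/mol, lies outside the margin. The def2-SVP basis is too small for the bonds of oxidised sulfur. This step's electronic barrier is better taken from ωB97M-V/def2-TZVP, which on the same geometries gives 21.5 kcal/mol.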